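In `C/[N:3]=[N:4]\[CH:2](C)C>>C/[N:3]=[NH+:4]\[C-:2](C)C`, N4-H2 forms and C2-H2 breaks. H2 leaves C2, the carbon that bears two methyl groups, and ends on N4, the nitrogen bonded to C2. As drawn, the product carries a formal positive charge on N4 and a formal negative charge on C2, and N3 keeps its methyl group.

What shape do the reacting atoms take at the saddle point? C2, N4 and H2 form a ring of three atoms, and a bond that changes, N4-N3, lies outside it.

Where was that saddle point found? It and the minima on both sides were optimised at B3LYP-D3(BJ)/def2-SVP, in gas phase. Each other level below is a single point on those structures. Two questions stand open: how high is this step at each level, and how far does the number differ from one level to the next?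

Begin with the level of the geometry. Unless something else is named, an energy here is an electronic energy at B3LYP-D3(BJ)/def2-SVP in the gas phase, and a barrier is counted from the minimum at the reactant end of the path. The climb from the reactant comes out as a barrier of 59.3 kcal/mol in electronic energy above the minimum at the reactant end of the path at B3LYP-D3(BJ)/def2-SVP in the gas phase. What of the product end? The path closes with a reaction energy in electronic energy between the minima at the two ends of the path at B3LYP-D3(BJ)/def2-SVP in the gas phase that comes to 10.7 kcal/mol.

Now the first of the two single points. What barrier comes out for the passage of H2 from C2 to N4? The answer is a barrier of 62.9 kcal/mol in electronic energy above the minimum at the reactant end of the path at M06-2X/def2-TZVP//B3LYP-D3(BJ)/def2-SVP in the gas phase. For the two ends of the path there is a reaction energy in electronic energy between the minima at the two ends of the path at M06-2X/def2-TZVP//B3LYP-D3(BJ)/def2-SVP in the gas phase that comes to 15.9 kcal/mol. In electronic energy in the gas phase, the change from B3LYP-D3(BJ)/def2-SVP to M06-2X/def2-TZVP//B3LYP-D3(BJ)/def2-SVP raises the barrier, counted from the minimum at the reactant end of the path, by 3.6 kcal/mol.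

The second single point comes next. What comes out for the same saddle point and the same two minima? The step stands at a barrier of 64.3 kcal/mol in electronic energy above the minimum at the reactant end of the path at ωB97M-V/def2-TZVP//B3LYP-D3(BJ)/def2-SVP in the gas phase. Its two ends are separated by a reaction energy in electronic energy between the minima at the two ends of the path at ωB97M-V/def2-TZVP//B3LYP-D3(BJ)/def2-SVP in the gas phase that comes to 17.9 kcal/mol. In electronic energy in the gas phase, the change from B3LYP-D3(BJ)/def2-SVP to ωB97M-V/def2-TZVP//B3LYP-D3(BJ)/def2-SVP raises the barrier, counted from the minimum at the reactant end of the path, by 5.0 kcal/mol.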